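The bonds that have to be made and broken can be read from the reaction as drawn: `Clc1ccc([C@@H:8]2[CH:2]=[CH:4][CH2:9]2)cc1>>Clc1ccc(/[CH:8]=[CH:2]\[CH:4]=[CH2:9])cc1`. The step drawn here, read from left to right, is an electrocyclic ring opening of a cyclobutene. C8-C9 is the one bond that breaks, and no pair of atoms that is unbonded in the reactant becomes bonded in the product; the other three changes lie in the orders of bonds already present. C8-C2 rises to a double bond, C4-C9 rises to a double bond, and C2-C4 drops to a single bond.

The reactant is a cyclobutene with one aryl substituent. Its four-membered ring consists of C8, C2, C4 and C9, with the ring double bond between C2 and C4. C8 bears a para-chlorophenyl group and one hydrogen, and it is a stereocentre whose configuration is specified in the drawing. C2 and C4 each bear one hydrogen, and C9 is a ring methylene with two. The chlorine stands para to the point of attachment on a benzene ring that takes no part in the bond changes. No hydrogen changes its carbon, so the two species are isomers.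

The product is an open-chain diene with no four-membered ring. C8 now bears the para-chlorophenyl group and one hydrogen at one end of the chain, and it is no longer a stereocentre; C9 is a methylene end. The new C8-C2 double bond is drawn cis, with the para-chlorophenyl group on C8 and C4 on C2 lying on the same side.

The geometries come from B3LYP-D3(BJ)/def2-SVP; the barriers, electronic energies in the gas phase, count from the reactant at its lowest located minimum. At B3LYP/def2-SVP this step's barrier is 36.4 kcal/mol, at B3LYP-D3(BJ)/def2-SVP 35.5 kcal/mol: a move by -0.9 kcal/mol. Its class, 208 steps computed alike, has a median of -0.7 kcal/mol for that change, with eight of ten from -1.0 kcal/mol to +0.1 kcal/mol: this step lies inside that span. Add the class's median to a barrier at B3LYP/def2-SVP: in eight of ten or more of these steps the sum lay within 0.8 kcal/mol of the barrier at B3LYP-D3(BJ)/def2-SVP; on a next step of the class allow for as much. On this step itself 36.4 kcal/mol with the median added gives 35.7 kcal/mol, 0.2 kcal/mol from the 35.5 kcal/mol at B3LYP-D3(BJ)/def2-SVP: within that allowance.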